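Note to self, reading the groups at the reacting atoms straight off the drawing: `C/[N+:1]([CH2-:7])=[CH:4]/[C:5](C)=[O:9].C[C:2]#[C:8]Br>>C[N:1]1[CH2:7][C:8](Br)=[C:2](C)[C@H:4]1[C:5](C)=[O:9]`. As drawn, from left to right, this step is a 1,3-dipolar cycloaddition of an azomethine ylide to an alkyne.

The ylide has N1 in the middle, with a formal positive charge and a methyl group of its own. On one side, N1 is singly bonded to C7, a methylene end that holds the formal negative charge and bears two hydrogens and nothing else. On the other side, N1 is doubly bonded to C4, which bears one hydrogen and the acetyl group. C5 is the carbonyl carbon of that acetyl group, O9 is its oxygen, and a methyl group is the remaining substituent on C5. The two carbon ends of the ylide are therefore different: C4 has a carbonyl group right next to it, while C7 has hydrogens alone. The alkyne has C2 and C8 joined by the triple bond, with a methyl group on C2 and bromine on C8. Neither alkyne carbon bears a hydrogen.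

The labels say which end meets which. C4-C2 forms, joining the acetyl-bearing carbon of the ylide to the methyl-bearing carbon of the alkyne. C7-C8 forms, joining the methylene end to the bromine-bearing carbon. C2-C8, drawn triple in the alkyne, is drawn double in the product. What is new is a five-membered ring of N1, C7, C8, C2 and C4, with a neutral N1 and a single bond from N1 to C4. C4 now bears the acetyl group and one hydrogen and is a stereocentre as drawn.

Both barriers are electronic energies in the gas phase, counted from the separated molecules, on geometries from B3LYP-D3(BJ)/def2-SVP. The barrier of this step: 3.0 kcal/mol at B3LYP-D3(BJ)/def2-SVP; 6.7 kcal/mol at ωB97M-V/def2-TZVP; the move, +3.7 kcal/mol. For that change the class's median is +2.6 kcal/mol over 49 steps computed alike; eight of ten lie between +2.2 kcal/mol and +3.4 kcal/mol; this step lies over the upper end of that span. Add the class's median to a barrier at B3LYP-D3(BJ)/def2-SVP: in eight of ten or more of these steps the sum lay within 0.8 kcal/mol of the barrier at ωB97M-V/def2-TZVP; on a next step of the class allow for as much. For this step the sum is 5.6 kcal/mol and the barrier at ωB97M-V/def2-TZVP 6.7 kcal/mol: 1.1 kcal/mol apart, outside the allowance; without the median added the miss is 3.7 kcal/mol; this step is itself among the 49 steps counted.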